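The ring of atoms in which the bonds change at the saddle point of `CC(=O)[CH:5]=[N+:1]=[N-:3].COC[C:7]1=[CH:6]CCC1>>COC[C@:7]12CCC[C@H:6]1[N:3]=[N:1][C@@H:5]2C(C)=O` has five members: C5, N1, N3, C6 and C7. In `CC(=O)[CH:5]=[N+:1]=[N-:3]`, C5 carries the acetyl group and one hydrogen, and N1 and N3 run on from it. In `COC[C:7]1=[CH:6]CCC1`, C7 carries the methoxymethyl group and is joined to C6 by the double bond of the carbon ring. Two bonds form, C5-C7 and N3-C6. C5-N1 drops to a single bond, and C7-C6 drops to a single bond. As drawn, from left to right, this step is a 1,3-dipolar cycloaddition of a diazo compound to an alkene. At the saddle point the carbonyl group on C5 is s-trans, its oxygen on the side of its bond to C5 away from the double bond C5-N1.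

The saddle point and the minima on both sides were optimised at B3LYP-D3(BJ)/def2-SVP, and every other level here is a single point on those geometries. Anyone planning this reaction from a paper sees one barrier at one level. How far does that number differ from level to level for this saddle point? And how high is the barrier at each of them?

For what comes next, unless the sentence names something else, read every energy as electronic energy at B3LYP-D3(BJ)/def2-SVP in the gas phase and every barrier as measured from the separated molecules. Begin with the level that shares the basis set of the geometry's own level. Going from B3LYP-D3(BJ)/def2-SVP to PBE0-D3(BJ)/def2-SVP//B3LYP-D3(BJ)/def2-SVP, in electronic energy in the gas phase, moves the barrier, counted from the separated molecules, by 0.3 kcal/mol: the two values count as about the same. With that functional on a new basis set, going from B3LYP-D3(BJ)/def2-SVP to PBE0-D3(BJ)/def2-TZVP//B3LYP-D3(BJ)/def2-SVP, in electronic energy in the gas phase, raises the barrier, counted from the separated molecules, by 3.2 kcal/mol. The remaining two levels bring in other functionals. Going from B3LYP-D3(BJ)/def2-SVP to M06-2X/def2-TZVP//B3LYP-D3(BJ)/def2-SVP, in electronic energy in the gas phase, raises the barrier, counted from the separated molecules, by 6.8 kcal/mol. For the last of them, going from B3LYP-D3(BJ)/def2-SVP to ωB97X-D/6-311+G(d,p)//B3LYP-D3(BJ)/def2-SVP, in electronic energy in the gas phase, raises the barrier, counted from the separated molecules, by 4.2 kcal/mol.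

Now the barriers themselves, level by level in that order. The starting point is a 15.0 kcal/mol barrier at B3LYP-D3(BJ)/def2-SVP in the gas phase, in electronic energy, above the separated molecules. Next in line stands a 14.7 kcal/mol barrier at PBE0-D3(BJ)/def2-SVP//B3LYP-D3(BJ)/def2-SVP in the gas phase, in electronic energy, above the separated molecules, and after it comes an 18.2 kcal/mol barrier at PBE0-D3(BJ)/def2-TZVP//B3LYP-D3(BJ)/def2-SVP in the gas phase, in electronic energy, above the separated molecules. The remaining pair consists of a 21.8 kcal/mol barrier at M06-2X/def2-TZVP//B3LYP-D3(BJ)/def2-SVP in the gas phase, in electronic energy, above the separated molecules and a 19.2 kcal/mol barrier at ωB97X-D/6-311+G(d,p)//B3LYP-D3(BJ)/def2-SVP in the gas phase, in electronic energy, above the separated molecules.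

A chemist also asks what the step gives back once the product has formed. The geometry's own level has a -31.1 kcal/mol reaction energy at B3LYP-D3(BJ)/def2-SVP in the gas phase, in electronic energy, between the separate, relaxed molecules of the two sides. The next two entries are a -38.8 kcal/mol reaction energy at PBE0-D3(BJ)/def2-SVP//B3LYP-D3(BJ)/def2-SVP in the gas phase, in electronic energy, between the separate, relaxed molecules of the two sides and a -33.3 kcal/mol reaction energy at PBE0-D3(BJ)/def2-TZVP//B3LYP-D3(BJ)/def2-SVP in the gas phase, in electronic energy, between the separate, relaxed molecules of the two sides. The list closes with a -32.0 kcal/mol reaction energy at M06-2X/def2-TZVP//B3LYP-D3(BJ)/def2-SVP in the gas phase, in electronic energy, between the separate, relaxed molecules of the two sides and a -36.0 kcal/mol reaction energy at ωB97X-D/6-311+G(d,p)//B3LYP-D3(BJ)/def2-SVP in the gas phase, in electronic energy, between the separate, relaxed molecules of the two sides.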